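`c1c[c:7](C2CC2)[cH:9][cH:4][c:10]1[O:2][CH2:5][CH:11]=[CH2:1]`

Let us start with the bonds. C4-C1 forms and O2-C5 breaks; those are the two events that carry the allyl group from oxygen to the ring carbon next to C10. We draw the reactant `c1c[c:7](C2CC2)[cH:9][cH:4][c:10]1[O:2][CH2:5][CH:11]=[CH2:1]` on the left and the product `C1=C[C:7](C2CC2)=[CH:9][C@H:4]([CH2:1][CH:11]=[CH2:5])[C:10]1=[O:2]` on the right. In between, the drawn structures show C10-O2 rising to a double bond, and C5-C11 rising to a double bond, while C11-C1 drops to a single bond. Inside the ring of the arene, C4 ends up carrying four single bonds, one of them to hydrogen, and the cyclopropyl group stays on C7 throughout. At the saddle point, six of the labelled atoms form a ring, O2, C5, C11, C1, C4 and C10, and the calculation finds it as a boat; C9 and C7 lie outside that ring.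

Now we need an energy, and a convention for it: the level is B3LYP-D3(BJ)/def2-SVP in the gas phase and the energies are given in electronic energy, unless something else is named; a barrier is counted from the reactant at its lowest located minimum. All structures, the saddle point and the minima on both sides of it, come from that one optimisation, and every other level is a single point on them.

What do we want to know? How high is the barrier at the geometry's own level? What do the other levels say for the same step? And by how much does each of them differ from the first?

We take the barriers one level after another, and keeping the structures of the saddle point and of the minima on both sides as B3LYP-D3(BJ)/def2-SVP gave them, the barrier in electronic energy above the reactant at its lowest located minimum in the gas phase is 37.6 kcal/mol at B3LYP-D3(BJ)/def2-SVP, 40.6 kcal/mol at B3LYP/def2-SVP, 36.0 kcal/mol at B3LYP-D3(BJ)/6-31G(d), 35.2 kcal/mol at B3LYP-D3(BJ)/def2-TZVP and 44.8 kcal/mol at ωB97M-V/def2-TZVP.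

Next we turn to the reaction energy. The geometry's own level yields a 10.4 kcal/mol reaction energy in electronic energy between the separate, relaxed molecules of the two sides at B3LYP-D3(BJ)/def2-SVP in the gas phase. Leaving out the correction term, we get a 10.8 kcal/mol reaction energy in electronic energy between the separate, relaxed molecules of the two sides at B3LYP/def2-SVP//B3LYP-D3(BJ)/def2-SVP in the gas phase. With the second basis set we find a 9.4 kcal/mol reaction energy in electronic energy between the separate, relaxed molecules of the two sides at B3LYP-D3(BJ)/6-31G(d)//B3LYP-D3(BJ)/def2-SVP in the gas phase. The third basis set gives a 9.2 kcal/mol reaction energy in electronic energy between the separate, relaxed molecules of the two sides at B3LYP-D3(BJ)/def2-TZVP//B3LYP-D3(BJ)/def2-SVP in the gas phase. The remaining level returns an 8.6 kcal/mol reaction energy in electronic energy between the separate, relaxed molecules of the two sides at ωB97M-V/def2-TZVP//B3LYP-D3(BJ)/def2-SVP in the gas phase.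

Then the shifts of the barrier, in the same order. In electronic energy in the gas phase, the change from B3LYP-D3(BJ)/def2-SVP to B3LYP/def2-SVP//B3LYP-D3(BJ)/def2-SVP raises the barrier, counted from the reactant at its lowest located minimum, by 3.0 kcal/mol. In electronic energy in the gas phase, the change from B3LYP-D3(BJ)/def2-SVP to B3LYP-D3(BJ)/6-31G(d)//B3LYP-D3(BJ)/def2-SVP lowers the barrier, counted from the reactant at its lowest located minimum, by 1.6 kcal/mol. In electronic energy in the gas phase, the change from B3LYP-D3(BJ)/def2-SVP to B3LYP-D3(BJ)/def2-TZVP//B3LYP-D3(BJ)/def2-SVP lowers the barrier, counted from the reactant at its lowest located minimum, by 2.5 kcal/mol. In electronic energy in the gas phase, the change from B3LYP-D3(BJ)/def2-SVP to ωB97M-V/def2-TZVP//B3LYP-D3(BJ)/def2-SVP raises the barrier, counted from the reactant at its lowest located minimum, by 7.2 kcal/mol.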